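A: Read the drawn reaction first: `O=[C:8]1[CH2:9][C:5](c2ccc(Br)cc2)=[CH:1][CH2:3][O:2]1>>O=[C:8]=[O:2].Brc1ccc([C:5](=[CH2:9])[CH:1]=[CH2:3])cc1`. The reactant `O=[C:8]1[CH2:9][C:5](c2ccc(Br)cc2)=[CH:1][CH2:3][O:2]1` is a six-membered ring. A bromophenyl group sits on C5, one end of the ring double bond C5-C1. C9, a methylene, stands between C5 and the carbonyl carbon C8, and C3, another methylene, is bonded to the ring oxygen O2.

B: And what has to change to reach carbon dioxide, `O=C=O`, and the diene `C=CC(=C)c1ccc(Br)cc1`?

A: C9-C8 and C3-O2 break. C5-C1 drops to a single bond. C9-C5 rises to a double bond, C1-C3 rises to a double bond and O2-C8 rises to a double bond.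

B: Where were the structures found?

A: The saddle point and the minima on both sides were optimised at B3LYP-D3(BJ)/def2-SVP. Every other level is a single point on those geometries.

B: So two questions are open. What does each of the other levels do to the barrier of this step, and how high is that barrier at each one?

A: What follows is electronic energy at B3LYP-D3(BJ)/def2-SVP in the gas phase wherever nothing else is named, with each barrier counted from the reactant at its lowest located minimum.

B: Which shift comes first?

A: In electronic energy in the gas phase, the change from B3LYP-D3(BJ)/def2-SVP to B3LYP-D3(BJ)/6-31G(d)//B3LYP-D3(BJ)/def2-SVP lowers the barrier, counted from the reactant at its lowest located minimum, by 1.4 kcal/mol.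

B: And B3LYP-D3(BJ)/def2-TZVP?

A: In electronic energy in the gas phase, the change from B3LYP-D3(BJ)/def2-SVP to B3LYP-D3(BJ)/def2-TZVP//B3LYP-D3(BJ)/def2-SVP lowers the barrier, counted from the reactant at its lowest located minimum, by 3.2 kcal/mol.

B: And the next level?

A: In electronic energy in the gas phase, the change from B3LYP-D3(BJ)/def2-SVP to M06-2X/def2-TZVP//B3LYP-D3(BJ)/def2-SVP raises the barrier, counted from the reactant at its lowest located minimum, by 7.2 kcal/mol.

B: What about ωB97M-V/def2-TZVP?

A: In electronic energy in the gas phase, the change from B3LYP-D3(BJ)/def2-SVP to ωB97M-V/def2-TZVP//B3LYP-D3(BJ)/def2-SVP raises the barrier, counted from the reactant at its lowest located minimum, by 5.5 kcal/mol.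

B: And ωB97X-D/def2-TZVP?

A: In electronic energy in the gas phase, the change from B3LYP-D3(BJ)/def2-SVP to ωB97X-D/def2-TZVP//B3LYP-D3(BJ)/def2-SVP raises the barrier, counted from the reactant at its lowest located minimum, by 4.7 kcal/mol.

B: Those are the shifts. How high is the barrier itself, level by level?

A: On the geometries optimised at B3LYP-D3(BJ)/def2-SVP, the saddle point's and those of the minima on both sides, the barrier in electronic energy above the reactant at its lowest located minimum in the gas phase comes to 36.7 kcal/mol at B3LYP-D3(BJ)/def2-SVP, 35.3 kcal/mol at B3LYP-D3(BJ)/6-31G(d), 33.5 kcal/mol at B3LYP-D3(BJ)/def2-TZVP, 43.9 kcal/mol at M06-2X/def2-TZVP, 42.2 kcal/mol at ωB97M-V/def2-TZVP and 41.4 kcal/mol at ωB97X-D/def2-TZVP.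

B: What of the two sides of the step, the ring against carbon dioxide and the diene?

A: For the loss of carbon dioxide the calculation has a reaction energy of 4.0 kcal/mol in electronic energy between the separate, relaxed molecules of the two sides at B3LYP-D3(BJ)/def2-SVP in the gas phase, and next a reaction energy of 4.6 kcal/mol in electronic energy between the separate, relaxed molecules of the two sides at B3LYP-D3(BJ)/6-31G(d)//B3LYP-D3(BJ)/def2-SVP in the gas phase.

B: Continue in the same order.

A: Next stand a reaction energy of -2.6 kcal/mol in electronic energy between the separate, relaxed molecules of the two sides at B3LYP-D3(BJ)/def2-TZVP//B3LYP-D3(BJ)/def2-SVP in the gas phase and a reaction energy of 2.7 kcal/mol in electronic energy between the separate, relaxed molecules of the two sides at M06-2X/def2-TZVP//B3LYP-D3(BJ)/def2-SVP in the gas phase.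

B: And the remaining two?

A: Those are a reaction energy of 2.5 kcal/mol in electronic energy between the separate, relaxed molecules of the two sides at ωB97M-V/def2-TZVP//B3LYP-D3(BJ)/def2-SVP in the gas phase and a reaction energy of 1.0 kcal/mol in electronic energy between the separate, relaxed molecules of the two sides at ωB97X-D/def2-TZVP//B3LYP-D3(BJ)/def2-SVP in the gas phase.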